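The carbon and oxygen whose bonds change in this step carry their atom labels in the reaction as drawn: `C[C@@H]1C[C@@H]1[C@@H:1](C)[OH:7]>>C[C@@H]1C[C@@H]1[C:1](C)=[O:7].[H][H]`. In this step, as in every member of its class, a hydrogen-hydrogen bond forms, a carbon-hydrogen bond breaks, a hydrogen-oxygen bond breaks and a carbon-oxygen single bond becomes a double bond; the members are steps that start from one molecule, all from two public data sets and recomputed here. In the steps of one class the same bonds change and the same ones share an atom; the members have at most 9 non-hydrogen atoms. The reactant `C[C@@H]1C[C@@H]1[C@@H:1](C)[OH:7]` is a secondary alcohol. Its alcohol carbon, C1, bears four groups as drawn: the oxygen O7, the hydrogen H1, a methyl group and a carbon of a three-membered ring. That ring consists of three carbons: the one joined to C1, a methylene carbon and a carbon bearing a second methyl group. O7 is bonded to C1 and to H7 and carries nothing else. C1 is a stereocentre in the drawing. H1 and H7 stand on neighbouring atoms, and C1-O7 is the bond between those two atoms. In this step C1-H1 breaks and O7-H7 breaks, and the new bond H1-H7 forms, giving the molecule `[H][H]`. C1-O7 rises to a double bond. At the saddle point the reacting atoms C1, H1, H7 and O7 form a ring of four atoms. The other product, `C[C:1](=[O:7])[C@H]1C[C@H]1C`, is a methyl ketone: C1 now bears the doubly bonded O7, a methyl group and the ring carbon, and it carries no hydrogen and is no stereocentre. The two barriers are taken from the minimum at the reactant end of the path; one level serves throughout, B3LYP-D3(BJ)/def2-SVP, for geometries and harmonic frequencies too; free energies are for an ideal gas at 1 atm, 298.15 K; in this class one molecule passes through the saddle point. Three terms lead from the electronic barrier to the free energy of activation: zero-point energy, thermal enthalpy, and minus the temperature times the entropy, each as a change. This step's barrier goes from 87.2 kcal/mol in electronic energy to 81.5 kcal/mol in free energy: by -5.7 kcal/mol. The class is counted over 102 steps: their median correction is -5.9 kcal/mol, and four in five of them fall between -6.9 kcal/mol and -5.4 kcal/mol; the step told here lies inside that range. A margin of 1.0 kcal/mol around the electronic barrier less 5.9 kcal/mol took in at least four in five of these steps: keep it for a further step. 87.2 kcal/mol less 5.9 kcal/mol leaves 81.3 kcal/mol; computed: 81.5 kcal/mol; the gap, 0.2 kcal/mol, lies inside the margin.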